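Notes to self on the cycloaddition `Clc1ccc([CH:6]=[N+:3]=[N-:8])cc1.COC(=O)[C:2]#[C:9]C(F)(F)F>>COC(=O)[C:2]1=[C:9](C(F)(F)F)[N:8]=[N:3][C@@H:6]1c1ccc(Cl)cc1`. Start with what sits on the reacting atoms. In `Clc1ccc([CH:6]=[N+:3]=[N-:8])cc1` the carbon C6 carries one hydrogen and the chlorophenyl ring, and it is joined to N3, which bears the formal positive charge; N8 at the end of the chain bears the formal negative charge. In `COC(=O)[C:2]#[C:9]C(F)(F)F` the alkyne carbon C2 carries the methyl ester group and C9 carries the trifluoromethyl group. The product `COC(=O)[C:2]1=[C:9](C(F)(F)F)[N:8]=[N:3][C@@H:6]1c1ccc(Cl)cc1` shows how the two ends meet. C6-C2 forms and N8-C9 forms, so the aryl-bearing carbon ends up next to the ester-bearing carbon, and the terminal nitrogen next to the carbon with the trifluoromethyl group. In the drawing C6-N3 drops to a single bond and C2-C9 drops to a double bond. At the saddle point the reacting atoms C6, N3, N8, C9 and C2 form a ring of five atoms.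

How high is the barrier for closing this ring, and how does the number depend on the level named beside it? Convention for these notes: unless something else is named, an energy here is an electronic energy at B3LYP-D3(BJ)/def2-SVP in the gas phase, and a barrier is counted from the separated molecules. All structures were optimised at B3LYP-D3(BJ)/def2-SVP; the other levels are single points on those structures.

At the geometry's own level the step has a barrier in electronic energy above the separated molecules at B3LYP-D3(BJ)/def2-SVP in the gas phase that comes to 2.1 kcal/mol. The ring closure comes with a reaction energy of -55.5 kcal/mol in electronic energy between the separate, relaxed molecules of the two sides at B3LYP-D3(BJ)/def2-SVP in the gas phase.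

What do the two other levels give? Taking them by name, one obtains a barrier in electronic energy above the separated molecules at ωB97M-V/def2-TZVP//B3LYP-D3(BJ)/def2-SVP in the gas phase that comes to 5.3 kcal/mol. For the shift, set against B3LYP-D3(BJ)/def2-SVP, ωB97M-V/def2-TZVP//B3LYP-D3(BJ)/def2-SVP raises the barrier, counted from the separated molecules, by 3.1 kcal/mol, both in electronic energy in the gas phase. The products lie at a reaction energy of -59.4 kcal/mol in electronic energy between the separate, relaxed molecules of the two sides at ωB97M-V/def2-TZVP//B3LYP-D3(BJ)/def2-SVP in the gas phase.

Next in line, the computed result is a barrier in electronic energy above the separated molecules at ωB97X-D/def2-TZVP//B3LYP-D3(BJ)/def2-SVP in the gas phase that comes to 8.5 kcal/mol. Alongside it stands a reaction energy of -55.9 kcal/mol in electronic energy between the separate, relaxed molecules of the two sides at ωB97X-D/def2-TZVP//B3LYP-D3(BJ)/def2-SVP in the gas phase. As for this shift, set against B3LYP-D3(BJ)/def2-SVP, ωB97X-D/def2-TZVP//B3LYP-D3(BJ)/def2-SVP raises the barrier, counted from the separated molecules, by 6.3 kcal/mol, both in electronic energy in the gas phase.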